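The ethyl member, then the cyano member: `CC[C:1]#[N+:9][CH-:2][C:4](C)=[C:5](C)[CH3:7]>>CC/[CH:1]=[N:9]/[CH:2]=[C:4](/C)[C:5](C)=[CH2:7]` and `C[C:5]([CH3:7])=[C:4](C)[CH-:2][N+:9]#[C:1]C#N>>C[C:5](=[CH2:7])/[C:4](C)=[CH:2]\[N:9]=[CH:1]\C#N`.

One class holds both reactions shown: taken from left to right as drawn, either one is a [1,6] shift of hydrogen from a methyl group, cis to the dipole on the far carbon of the vinyl group, to the nitrile carbon of a C-vinyl nitrile ylide, giving a 2-azatriene.

One change separates the two members: the group on C1 is ethyl in the ethyl member and cyano in the cyano member. On both sides of each reaction that group sits directly on C1, an atom whose bonds change. Everything else here is the same for both members, so I'll note it once. Left-hand side: a nitrile ylide. C1 is triply bonded to the nitrogen N9, which carries the formal positive charge, and C2 carries the formal negative charge. C2 is bonded to C4, C4 is double-bonded to C5, and C5 bears the methyl carbon C7 with its hydrogen H7. Right-hand side: a neutral azatriene. H7-C1 forms and H7-C7 breaks, so C1 holds the former H7 beside its group and C7 is a methylene end. C7-C5 rises to a double bond, C4-C2 rises to a double bond, and C5-C4 drops to a single bond. The triple bond at C1 is a double bond on the right-hand side, and the formal charges are gone.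

Two reaction energies within 1.0 kcal/mol of each other are too close to call; otherwise the more negative one is named as the lower; structures are not part of the comparison: reactants and products are the gas-phase ones in both media; either member's reaction energy is a difference between the reactant and the product, each at its lowest located minimum: right-hand side less left-hand side; the level B3LYP-D3(BJ)/def2-SVP and electronic energy are common to the four reaction energies. The ethyl member's reaction energy in the gas phase amounts to -24.1 kcal/mol, the cyano member's to -20.3 kcal/mol; the difference comes to 3.8 kcal/mol, and the lower value belongs to the ethyl member. In a conductor-like polarizable continuum model of toluene, -23.7 kcal/mol is computed as the reaction energy of the ethyl member, -20.0 kcal/mol as that of the cyano member, so that the ethyl member lies 3.7 kcal/mol lower. On paper, the cyano member's reaction forwards and the ethyl member's backwards add up to an exchange, whose energy is the cyano member's reaction energy less the ethyl member's. On going from the gas phase to the conductor-like model of toluene the reaction energy of the ethyl member shifts by +0.4 kcal/mol, the one of the cyano member by +0.3 kcal/mol: the difference goes from +3.8 kcal/mol to +3.7 kcal/mol, a change of 0.1 kcal/mol. The count for this class covers 123 pairs built from 113 reactions: signs aside, the median is 0.2 kcal/mol for a reaction energy's shift and 0.2 kcal/mol for a difference's change, and 0.3 kcal/mol bounds the change in eight pairs out of ten; a lower member is named in the gas phase in 88 pairs; in the conductor-like model of toluene that member stays lower in 82, gives way in none, and the call is too close in 6; this pair is one of the pairs counted for the class. In the case of one more pair from this class, take the difference as it stands in the gas phase and use that value in the conductor-like model of toluene: eight pairs out of ten stay within 0.3 kcal/mol; in 82 of the 88 ranked pairs the lower member stays the same; here the difference is no steadier than a single reaction energy, whose median shift is 0.2 kcal/mol against 0.2 kcal/mol; the accuracy of the continuum model is not what these counts test. In this pair the difference changes by 0.1 kcal/mol, within the rule's 0.3 kcal/mol; in the gas phase as in the conductor-like model of toluene, the lower reaction energy belongs to the ethyl member.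

How often such an estimate holds was counted on some computed cases of the class; for further cases it may hold less often.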